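`C[CH:5]([N:9](O)[OH:3])[CH3:4]`

C4-N9 and C5-O3 have to form, and C5-C4 and N9-O3 have to break, in the reaction `C[CH:5]([N:9](O)[OH:3])[CH3:4]>>C[C@H:5]([OH:3])[N:9](O)[CH3:4]`. In the reactant `C[CH:5]([CH3:4])[N:9](O)[OH:3]`, C5 carries a hydrogen, two methyl groups and N9. One of those methyl groups is C4. N9 carries two hydroxyl groups, and O3 belongs to one of them. In the product `C[C@H:5]([OH:3])[N:9]([CH3:4])O`, the carbon C4 stands on N9 and the oxygen O3 stands on C5: the methyl group and the hydroxyl group have changed places between carbon and nitrogen. C5 keeps its hydrogen and its unlabelled methyl group, and N9 keeps its other hydroxyl group. At the transition state, C4, C5, O3 and N9 make up a ring of four atoms.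

Energies and bond orders come next. The level is B3LYP-D3(BJ)/def2-SVP in the gas phase and the energies are given in electronic energy, unless something else is named; a barrier is counted from the minimum at the reactant end of the path. By bond order is meant the Wiberg bond order in the IAO basis, by charge the IAO charge.

Take the path from the reactant end, with an eye on the atoms of all four bonds. How do C4-N9, C5-O3, C5-C4 and N9-O3 stand near the start of the stretch? 2% into the stretch of the path in which the bonds change, the electronic energy at B3LYP-D3(BJ)/def2-SVP in the gas phase stands at 25.6 kcal/mol above the minimum at the reactant end of the path; C4-N9 is 2.38 Å long (bond order 0.01), C5-O3 is 2.35 Å long (0.01), C5-C4 is 1.57 Å long (0.99), N9-O3 is 1.79 Å long (0.81).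

Where does the transition state lie? The transition state lies at 50% of the stretch of the path in which the bonds change.

How high is that saddle point? It carries a barrier of 88.7 kcal/mol in electronic energy above the minimum at the reactant end of the path at B3LYP-D3(BJ)/def2-SVP in the gas phase. Beside it stands a barrier of 93.8 kcal/mol in electronic energy above the minimum at the reactant end of the path at ωB97M-V/def2-TZVP//B3LYP-D3(BJ)/def2-SVP in the gas phase.

How do the four bonds stand at that saddle point? 50% into the stretch of the path in which the bonds change, the electronic energy at B3LYP-D3(BJ)/def2-SVP in the gas phase stands at 88.7 kcal/mol above the minimum at the reactant end of the path; C4-N9 is 2.21 Å long (bond order 0.28), C5-O3 is 2.00 Å long (0.29), C5-C4 is 2.09 Å long (0.37), N9-O3 is 2.14 Å long (0.30).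

Which of the two new bonds has come further there? C5-O3 and C4-N9 are about equally far along at the transition state. And how do they stand against C5-C4? At the transition state, C4-N9 is less advanced than C5-C4, and at the transition state, C5-O3 is less advanced than C5-C4. And against N9-O3? At the transition state, N9-O3 is further along than C4-N9, and N9-O3 is further along than C5-O3 at the transition state.

How much of the whole change in bond order is done at the transition state? The four forming and breaking bonds have made 48% of their change in bond order at the transition state, on average: by that measure (under 40% early, over 60% late) it is central; where it lies on the way, in per cent of the stretch, is another measure.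

Do the four bonds change together, or one after the other? Along the path C4-N9 lags behind N9-O3, and along the path N9-O3 changes before C5-O3. Along the path the bonds change in one stage.

At what place on the stretch does each bond reach its midpoint? N9-O3 is half changed at 37% of the stretch of the path in which the bonds change, and C5-C4 is half changed at 45% of that stretch. For the two new bonds, C5-O3 is half changed at 60% of that stretch, and C4-N9 is half changed at 61% of that stretch.

How do the same four bonds stand on the product side of the saddle point? 76% into the stretch of the path in which the bonds change, the electronic energy at B3LYP-D3(BJ)/def2-SVP in the gas phase stands at 56.9 kcal/mol above the minimum at the reactant end of the path; C4-N9 is 2.05 Å long (bond order 0.73), C5-O3 is 1.75 Å long (0.74), C5-C4 is 2.31 Å long (0.06), N9-O3 is 2.26 Å long (0.06).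

The point at 76% of that stretch is not the path's end: its energy stands 79.5 kcal/mol above the minimum at the product end of the path. The calculation gives a reaction energy of -22.6 kcal/mol in electronic energy between the minima at the two ends of the path at B3LYP-D3(BJ)/def2-SVP in the gas phase.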